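The reaction as drawn, `N#C[C@H]1[C@H](Cl)[C@H:9]2[C:7](=O)[O:3][C@@H:5]1[CH:1]=[CH:4]2>>O=[C:7]=[O:3].N#C[C@H]1[C@H](Cl)[CH:9]=[CH:4][CH:1]=[CH:5]1`, carries a chlorine atom and a cyano group on two adjacent saturated ring carbons, the chlorine-bearing carbon bonded to the reacting atom C9 and the cyano-bearing carbon bonded to the reacting atom C5. As drawn, from left to right, this step is a retro-Diels-Alder loss of carbon dioxide from the bicyclic adduct of a 2-pyrone and an alkene. In the reactant `N#C[C@H]1[C@H](Cl)[C@@H:9]2[CH:4]=[CH:1][C@H:5]1[O:3][C:7]2=O`, C9 and C5 are the bridgeheads, and each of them bears one hydrogen. Three bridges of two atoms join them: the substituted carbon pair, the double bond between C1 and C4, and the lactone link of C7 and O3, in which C7 also bears a carbonyl oxygen. C9 is bonded to C7, C4 and the chlorine-bearing carbon; C5 is bonded to O3, C1 and the cyano-bearing carbon. Two bonds break, C9-C7 and C5-O3, and this releases the lactone link as carbon dioxide, `O=[C:7]=[O:3]`, in which O3-C7 rises to a double bond. In the remaining six-membered carbon ring, C9-C4 and C1-C5 each rise to a double bond, while C4-C1 drops to a single bond. That ring is the cyclohexadiene `N#C[C@@H]1C=CC=C[C@H]1Cl`. Barriers are heights above the reactant at its lowest located minimum; the barriers told here are electronic energies, all at B3LYP-D3(BJ)/def2-SVP; the structures are the gas-phase ones throughout, and a solvent model is laid on them in single-point calculations. This step's barrier stands at 33.2 kcal/mol in the gas phase and at 31.3 kcal/mol in a conductor-like polarizable continuum model of acetonitrile: the change of medium shifts the barrier by -1.9 kcal/mol. Across the 400 steps counted in this class, the same change of medium shifts the barrier by -1.8 kcal/mol in the median, and by -2.4 kcal/mol to -0.8 kcal/mol in eight of ten; this step, itself counted, lies within that span. Where a further step of this class comes in, its barrier in the gas phase less 1.8 kcal/mol stands for the one in the conductor-like model of acetonitrile, in most cases within 1.0 kcal/mol, the farthest that the span runs from its median; the margin is on the shift alone, not on how true the continuum model is; the margin of this class is larger than half of its median shift (1.0 kcal/mol against 1.8 kcal/mol): in eight of ten counted steps the barrier shifts the same way, by -2.4 kcal/mol at one end and -0.8 kcal/mol at the other. This step's barrier by the rule is 33.2 kcal/mol less 1.8 kcal/mol, which is 31.4 kcal/mol; in the conductor-like model of acetonitrile the calculation finds 31.3 kcal/mol; the two lie 0.1 kcal/mol apart, inside the margin; without the 1.8 kcal/mol of the rule the gap is 1.9 kcal/mol.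

How often such an estimate holds was counted on some computed cases of the class; for further cases it may hold less often.

This step's gas-phase barrier is better taken from ωB97M-V/def2-TZVP, which on the same geometries gives 40.4 kcal/mol.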